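`Cc1ccn2c([C:4](C3CC3)=[O:6])cc(C#N)c2c1.[RuH2:1]<-1<-2(<-[NH:3](CC[P]1(C(C)C)C(C)C)CC[P]2(C(C)C)C(C)C)<-[C-]#[O+]`

Next to the metal Ru1 stand two hydrides, H1 among them, and the amine nitrogen N3, which carries H3, in this step between a ruthenium complex and a ketone: `Cc1ccn2c([C:4](C3CC3)=[O:6])cc(C#N)c2c1.[RuH2:1]<-1<-2(<-[NH:3](CC[P]1(C(C)C)C(C)C)CC[P]2(C(C)C)C(C)C)<-[C-]#[O+]>>Cc1ccn2c([C@H:4](C3CC3)[O-:6])cc(C#N)c2c1.[RuH+:1]<-1<-2(<-[C-]#[O+])<-[P](CC[NH:3]2CC[P]1(C(C)C)C(C)C)(C(C)C)C(C)C`. The step is the shift of a hydride from a pincer complex of ruthenium to a carbonyl group, as far as the ion pair. The ligands of Ru1 at the start include carbon monoxide and an amine pincer with two diisopropylphosphino arms. Arrows in the drawing mark ligands that give both electrons of the bond. The energies and structures were computed with OrbMol v2, which is a neural network potential. The ketone carbon C4 carries O6, a cyclopropyl group and a fused aromatic ring system with a methyl group and a cyano group. In the drawing C4-H1 forms, and Ru1-H1 breaks. The two drawn molecules lie together as a single complex at the start.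

The forecaster was given the drawing, the kind of step, the method and a note on the starting form, and no number. The forecaster judged H1 loosely bound and strongly hydridic, as it sits opposite a strongly donating group, most likely the other hydride, and reasoned that the phosphino arms and the amine keep the centre electron-rich despite the carbon monoxide, making transfer easy. It expected H3 to hydrogen-bond to O6, first polarising C4 and then holding the developing alkoxide, in an outer-sphere step where the ketone need not attach to the metal first. It reasoned that the electron-rich fused ring lowers the electrophilicity of C4 and costs conjugation on reduction, that the cyclopropyl group donates and adds some bulk, and that the cyano group partly offsets this by stabilising the negative charge. From these points the forecaster expected a moderate barrier from the hydrogen-bonded start. It judged charge separation costly in the gas phase, yet reasoned that the hydrogen bond from H3 to O6, electrostatic attraction and the new C4-H1 bond recover much of that cost, and with the vacant site on the cation unsatisfied it placed the end modestly uphill. It reasoned that an uphill step has a slightly late saddle point, with H1 well away from its resting distance on Ru1 and C4-H1 still much longer than a finished bond.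

OrbMol v2 aims to copy ωB97M-V/def2-TZVPD, and a small network trained at that level on similar steps corrected the electronic energies. Zero-point energy is not part of the electronic energies, while a hydrogen moves in this step. Barriers are counted from the first minimum, as gas-phase electronic energy. The calculation finds a barrier of 10.8 kcal/mol. The barrier is counted from one arrangement and conformer of the partners, and a lower one is not ruled out. The guess for the barrier, 10.0 kcal/mol, lay 0.8 kcal/mol too low. Counted from the start, the final form is 6.3 kcal/mol higher. The product form then meets a return barrier of 4.5 kcal/mol. For end minus start the guess was 6.0 kcal/mol, 0.3 kcal/mol too low.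

C4-H1 stands at 1.58 Å at the transition state. On C4-H1 at the saddle point the forecaster gave 1.50 Å, which is 0.08 Å too short. Ru1-H1 stands at 1.78 Å at the saddle. The guess for Ru1-H1 at the saddle, 1.85 Å, proved 0.07 Å too long. O6···H3 is 1.76 Å in the transition structure, and at the transition state N3-H3 stands at 1.04 Å. The angle Ru1-H1-C4 is 149° in the transition structure, and the angle N3-H3-O6 is 164° in the transition structure. At the saddle point O6-C4 stands at 1.27 Å, and Ru1-N3 is 2.17 Å at the saddle. At the end H3 is still on N3 and holds O6, and the two ions lie together as a pair. At the end H1 still bridges to Ru1, a contact that is not drawn. No bond lengths are given for the start and the end, as too few were checked.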